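In `O=[C:3]=[CH:6]F`, fluoroketene, C6 carries one fluorine atom and one hydrogen atom and is doubly bonded to C3, the central carbon, which in turn is doubly bonded to an oxygen atom that has no label. In `COC(=O)[CH:2]=[O:5]`, methyl glyoxylate, C2 is the aldehyde carbon: it carries one hydrogen atom and the ester group, and it is doubly bonded to O5. The carbonyl carbon of that ester group is attached directly to C2, and its methoxy group stands beyond that carbon. The fluorine atom and the ester group are the two substituents that differ from hydrogen on the reacting atoms, apart from the oxygen atom on C3. O5 carries no substituent.

In this step, C6-C2 forms, joining the carbon that bears fluorine to the carbon that bears the ester group. C3-O5 forms as well, joining the central carbon of fluoroketene to the aldehyde oxygen. C6-C3 drops to a single bond. C2-O5 drops to a single bond. All atoms of both starting molecules appear in the product.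

The product is drawn with a four-membered ring made of three carbon atoms and one oxygen atom. In `COC(=O)[C@@H:2]1[C@@H:6](F)[C:3](=O)[O:5]1`, the ring runs through C2, C6, C3 and O5 in that order. C2 still bears its hydrogen atom and the ester group, which is unchanged as drawn. C6 still bears its fluorine atom and its hydrogen atom. C3 keeps its doubly bonded oxygen atom outside the ring, and O5 is now the ring oxygen, bonded to both C3 and C2. The fluorine atom and the ester group therefore stand on neighbouring ring carbons, and C2 and C6 are both stereocentres with a defined configuration in the drawing.

For this reaction's class there is a card, counted over 31 reactions that we computed ourselves; as drawn, each is a [2+2] cycloaddition of a ketene with a carbonyl compound to a beta-lactone, and each has a path that joins its two ends; all of them pair a monosubstituted ketene with an aliphatic aldehyde, and have 9 to 12 non-hydrogen atoms in all. A barrier counts from the separated molecules; all energies are electronic, at ωB97M-V/def2-TZVP//B3LYP-D3(BJ)/def2-SVP in the gas phase. The card's barriers have a median of 17.9 kcal/mol; eight of ten lie between 11.7 kcal/mol and 23.1 kcal/mol. Tried on its own members, each left out in turn, the median of the others misses the calculated barrier by 3.3 kcal/mol on the mean; 48% of these estimates lie within two kcal/mol. Made without this reaction, the estimate is 17.9 kcal/mol. The barrier from the calculation itself is 10.9 kcal/mol. That lies under the lower end of the span of the card's middle eight tenths. The estimate missed by 7.0 kcal/mol, too high; that is larger than the card's mean error of 3.3 kcal/mol. At the saddle point, C6-C2 measures 2.10 Å to 2.45 Å in eight of ten of the card's reactions, 2.33 Å by the card's estimate and 2.37 Å in the calculation; C3-O5 measures 1.68 Å to 2.10 Å in eight of ten of the card's reactions, 1.81 Å by the card's estimate and 1.91 Å in the calculation. By how far its bonds have changed, this is an early transition state.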